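What the forecaster could see: the two structures, the bonds that change, the level, the medium and what was asked. What it could not see: any number of the calculation.

The reactant is `C[C@@H:7]([CH:3]=[CH2:9])[S:5][C:2]#[N:4]`. S5 sits on C7, and C7 also carries the methyl group and C3. C3 is double-bonded to C9. On its other side S5 is bound to C2, and C2 is triple-bonded to N4. The product is `C/[CH:7]=[CH:3]\[CH2:9][N:4]=[C:2]=[S:5]`: N4 now sits on C9, and the carbon-carbon double bond lies between C7 and C3. N4-C9 forms and S5-C7 breaks. C7-C3 rises to a double bond and C3-C9 drops to a single bond. C2-S5 rises to a double bond, and N4-C2 drops from triple to double. At the transition state the reacting atoms form a ring of six atoms.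

The forecaster reasoned that these atoms would move in a single pericyclic loop. It reasoned that the linear S5-C2-N4 fragment would force the ring open, and that both partial bonds should be long at the saddle point. The forecaster expected the methyl group on C7 to make S5-C7 easier to stretch, because positive character developing at that secondary carbon should be stabilised. The forecaster argued that the internal alkene and the isothiocyanate group should both favour the product. It concluded that the step should be clearly exothermic. The forecaster judged the transition state central, with both bonds at a matching stage of making and breaking. The forecaster concluded with one figure for the barrier and one distance for each partial bond. The forecaster expected S5-C7 to be the longer partial bond because of a large sulfur and a weak bond.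

Now the calculation, beginning with the saddle point itself. It has a single imaginary frequency of 269i cm-1, and the path runs in one stage. N4-C9 makes up 71% of the stretching of the two forming and breaking bonds in the imaginary mode, and S5-C7 makes up 29% of the stretching of the two forming and breaking bonds in the imaginary mode.

Next, the height of the step. Energies first need their convention: barriers are counted from the minimum at the reactant end of the path; unless something else is named they are given in electronic energy, in the gas phase, at ωB97M-V/def2-TZVP//B3LYP-D3(BJ)/def2-SVP. On the geometries optimised at B3LYP-D3(BJ)/def2-SVP, the saddle point's and those of the minima on both sides, the barrier in electronic energy above the minimum at the reactant end of the path in the gas phase comes to 17.7 kcal/mol at B3LYP-D3(BJ)/def2-SVP, 17.8 kcal/mol at B3LYP/6-31G(d), 18.3 kcal/mol at B3LYP-D3(BJ)/def2-TZVP, 25.0 kcal/mol at ωB97X-D/6-311+G(d,p) and 26.5 kcal/mol at ωB97M-V/def2-TZVP. The blind forecast of 22.0 kcal/mol for the barrier in electronic energy above the minimum at the reactant end of the path at ωB97M-V/def2-TZVP//B3LYP-D3(BJ)/def2-SVP in the gas phase came out 4.5 kcal/mol too low.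

Over the whole step, the calculation arrives at a reaction energy in electronic energy between the minima at the two ends of the path at ωB97M-V/def2-TZVP//B3LYP-D3(BJ)/def2-SVP in the gas phase that comes to -3.2 kcal/mol.

How far does a continuum medium move this barrier? Going from the gas phase to a conductor-like polarizable continuum model of acetonitrile at B3LYP-D3(BJ)/def2-SVP, in electronic energy, moves the barrier, counted from the reactant at its lowest located minimum, by 0.2 kcal/mol, which counts as about the same. Going from the gas phase to the SMD (solvation model based on density) continuum model of acetonitrile at B3LYP-D3(BJ)/def2-SVP, in electronic energy, lowers the barrier, counted from the reactant at its lowest located minimum, by 1.5 kcal/mol.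

Now the geometry, starting with the sulfur-carbon bond. The optimised path starts with S5-C7 measuring 1.89 Å at the reactant end of the path and arrives at S5-C7 measuring 2.66 Å at the transition state. The forecast of 2.45 Å for S5-C7 came out 0.21 Å too short.

The other partial bond is heading for N4-C9 measuring 1.44 Å at the product end of the path, and the optimised structure has N4-C9 measuring 2.17 Å at the transition state. The forecast of 2.15 Å for N4-C9 came out 0.02 Å too short, which counts as a hit.

Distances alone leave open how much bonding is present. For that, by bond order is meant the Wiberg bond order in the IAO basis, by charge the IAO charge, at B3LYP-D3(BJ)/def2-SVP. The two partial bonds carry an N4-C9 bond order of 0.29 at the transition state and an S5-C7 bond order of 0.28. In the rest of the ring the calculation has a C2-S5 bond order of 1.51 and an N4-C2 bond order of 2.41. On the carbon side of the ring come a C7-C3 bond order of 1.49 and a C3-C9 bond order of 1.46.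

Two atoms of the ring are worth a look for charge. Sulfur goes from 0.21 e on S5 at the reactant end of the path to -0.03 e on S5 at the transition state. Nitrogen goes from -0.23 e on N4 at the reactant end of the path to -0.30 e on N4 at the transition state.

Now the progress of the two bonds that matter. N4-C9 has covered 29% of the way to its product bond order, and S5-C7 has covered 69% of the way to its product bond order. The two forming and breaking bonds have made 49% of their change in bond order on average. At the transition state, S5-C7 is further along than N4-C9. By this measure, the forecast that both bonds would be at a matching stage of making and breaking does not hold. As for the overall look of the saddle point, the blind forecast that the transition state would be central holds: this is a central transition state.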